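Student: What does the transition state look like when the cyclobutene adds to this substrate?

Tutor: Which of the two new carbon-carbon bonds is the shorter one at the saddle point? Begin with the step as drawn: `[n:6]1[n:7][c:10](-c2ccc(cc2)C(=O)Nc2nc(Cc3nc[nH]c3)c[nH]2)[n:3][n:1][c:5]1C.C1[CH:4]=[CH:11]C1>>c1(Cc2c[nH]c(n2)NC(=O)c2ccc(cc2)[C@@:10]23[C@H:11]4[C@@H:4]([C@@:5](C)([N:6]=[N:7]2)[N:1]=[N:3]3)CC4)nc[nH]c1`

The reaction is a cycloaddition of an alkene to a tetrazine, as far as the bicycle that still holds nitrogen.

The substrate has a six-membered ring of four nitrogens and two carbons. The cyclobutene has a four-membered ring with one double bond. Now read the labels. C5 carries a methyl group, and C10 carries a benzene ring with an amide group at its para position; further rings hang on that amide. In the cyclobutene, C4 and C11 are the two alkene carbons, each with one hydrogen.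

C10-C11 forms, and C5-C4 forms. C11-C4 drops to a single bond. In the product, N6-N7 and N3-N1 are double bonds, and C5-N6, C5-N1, N7-C10 and C10-N3 are single bonds. No atom leaves either molecule in this step.

The two ring carbons under attack differ: one bears a methyl group, the other the benzene ring. That leaves several questions open. Do the new bonds differ in length at the saddle point? How far have the ring bonds changed there? Which partner gives up charge? How high does the barrier lie, and where does the step end?

Wiberg bond orders and charges were computed with GFN2-xTB. A neural network potential named OrbMol v2 gave the energies and structures. The potential imitates ωB97M-V with def2-TZVPD. Energies and geometries both include a correction from a small network trained on related steps at the potential's target DFT level.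

Take the lengths. C10-C11 at the transition state, 2.18 Å, is longer than C5-C4, 2.12 Å.

The two new bonds have a bond order of 0.27 for C10-C11 in the transition state and a bond order of 0.31 for C5-C4. In the cyclobutene, the alkene bond has a bond order of 1.52 for C11-C4. Around C10, the ring of the substrate has a bond order of 1.23 for N7-C10 and a bond order of 1.24 for C10-N3. Around C5, it has a bond order of 1.23 for C5-N6 and a bond order of 1.23 for C5-N1. The nitrogen-nitrogen bonds of that ring have a bond order of 1.54 for N6-N7 and a bond order of 1.54 for N3-N1.

Which partner has given charge to the other? The cyclobutene has given up electron density at the transition state, and the substrate has taken up electron density at the transition state.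

Now the energies.

Barriers are counted from the separated molecules, in gas-phase electronic energy.

How high is the climb? For this step the computation shows a barrier that comes to 8.5 kcal/mol. A single initial conformer stands behind the barrier.

And where does the step end? On the product side stands an energy change of -29.4 kcal/mol between the separate, relaxed molecules of both sides.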